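The forecaster saw the structures, the bonds that change, the level and the medium. It saw no number of the calculation. I begin from the same place: `COC[C:2](COC)=[O+:6][BH3-:9]>>COC[CH:2](COC)[O:6][BH2:9]`. The step drawn here, read from left to right, is a hydride shift from boron to carbon in the Lewis adduct of a borane and a carbonyl compound.

I read the left side. B9 carries three hydrogens, H9 among them, and is bonded to O6. B9 bears a formal negative charge. O6 bears a formal positive charge and is double-bonded to C2. C2 also carries two methoxymethyl groups. Now the right side. The former H9 sits on C2. O6 is singly bonded to C2 and to B9. B9 keeps two hydrogens and has no formal charge. So H9-C2 forms, B9-H9 breaks, and C2-O6 drops to a single bond.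

Now the forecaster's road. The forecaster reasoned that the boron on O6 would leave C2 strongly electrophilic. It reasoned that the bonds from boron to hydrogen would be hydridic. It expected the oxygens of the methoxymethyl groups to draw electron density away from C2. The forecaster thought this would ease the approach of H9 and keep the barrier down. It guessed a figure for that barrier. It reasoned that a charge-separated adduct going to a neutral product would be strongly downhill. It expected that to shift the saddle point a little toward the reactant side. The forecaster argued that the bridge between boron and carbon would force both partial bonds to be developed at once. It expected B9-H9 to be noticeably stretched and H9-C2 to be still long, and it guessed a length for each. The forecaster concluded that the transition state would be central.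

I turn to the calculation and fix the terms before any energy. What follows is electronic energy at ωB97M-V/def2-TZVP on geometries from B3LYP-D3(BJ)/def2-SVP in the gas phase wherever nothing else is named, with each barrier counted from the minimum at the reactant end of the path.

I take the two ends of the path. The step comes with a -35.1 kcal/mol reaction energy in electronic energy between the minima at the two ends of the path at ωB97M-V/def2-TZVP//B3LYP-D3(BJ)/def2-SVP in the gas phase. How high is the pass between those ends? On the geometries optimised at B3LYP-D3(BJ)/def2-SVP, the saddle point's and those of the minima on both sides, the barrier in electronic energy above the minimum at the reactant end of the path in the gas phase comes to 15.4 kcal/mol at B3LYP-D3(BJ)/def2-SVP, 14.8 kcal/mol at M06-2X/6-31G(d), 15.1 kcal/mol at PBE0-D3(BJ)/def2-SVP, 14.6 kcal/mol at PBE0-D3(BJ)/def2-TZVP and 14.2 kcal/mol at ωB97M-V/def2-TZVP. The blind forecast of 12.0 kcal/mol for the barrier in electronic energy above the minimum at the reactant end of the path at ωB97M-V/def2-TZVP//B3LYP-D3(BJ)/def2-SVP in the gas phase was 2.2 kcal/mol too low.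

On to the geometry of the saddle point. H9 has to travel from B9 to C2. I take the bond that forms. The optimised structure has H9-C2 measuring 2.13 Å at the transition state, and the path ends with H9-C2 measuring 1.10 Å at the product end of the path. The blind forecast of 1.42 Å for H9-C2 at the transition state was 0.71 Å too short.

Now the bond that breaks. The path starts with B9-H9 measuring 1.23 Å at the reactant end of the path, and the saddle point has B9-H9 measuring 1.23 Å at the transition state. The forecast of 1.37 Å for B9-H9 was 0.14 Å too long.

I need a measure for what comes next. By bond order is meant the Wiberg bond order in the IAO basis, by charge the IAO charge, at B3LYP-D3(BJ)/def2-SVP.

I start with the atoms. I pair each one's charge in the reactant with its charge at the saddle point. For boron I find B9 with a charge of -0.27 e at the reactant end of the path and B9 with a charge of -0.19 e at the transition state. For the travelling hydrogen I find H9 with a charge of -0.04 e at the reactant end of the path and H9 with a charge of -0.03 e at the transition state. For the carbon I find C2 with a charge of 0.37 e at the reactant end of the path and C2 with a charge of 0.42 e at the transition state.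

Then the bonds. The saddle point carries an H9-C2 bond order of 0.05 and a B9-H9 bond order of 0.90. The ring of heavy atoms around them carries a C2-O6 bond order of 1.50 and a B9-O6 bond order of 0.49. I put these on a scale: H9-C2 stands at 3% of its change in bond order, and B9-H9 stands at 6% of its change in bond order. The two forming and breaking bonds have made 5% of their change in bond order on average. B9-H9 and H9-C2 are about equally far along at the transition state. Along the path the bonds change in one stage. As to the look of the saddle point, the blind forecast that the transition state would be central does not hold: the saddle point is early.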